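A forecaster looking at this step had the drawn structures and the list of changing bonds before it, and none of the computed numbers. The reaction as drawn is `c1c(c2c(c[n:1]1)[nH]nc2C(C)C)C(NC)=O.c1cc(F)ccc1[CH2:2][Br:4]>>O=C(c1c[n+:1]([CH2:2]c2ccc(cc2)F)cc2[nH]nc(c12)C(C)C)NC.[Br-:4]`. In kind, the step is a halide displacement at carbon by the ring nitrogen of a pyridine-type heteroarene. In the drawing, N1 is the ring nitrogen of the substrate, C2 is the methylene carbon of the fluorobenzyl bromide, and Br4 is the bromine on that carbon. N1-C2 forms and C2-Br4 breaks. The substrate also bears an amide group and an isopropyl group on its fused rings. Both reactants are neutral, while in the products N1 carries a formal positive charge and bromide the negative one.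

The forecaster reasoned that two neutral partners would become a cation and an anion, with only their mutual attraction to hold the charges. It argued that the aromatic ring of the benzyl group should spread the electron deficiency at the transition state. The forecaster judged that the para fluorine should do little. It expected bromide to be a good leaving group. It also thought that the amide group should weaken the ring nitrogen as a nucleophile. The forecaster reasoned that the large bicycle could stabilise an ion-pair-like transition state, but that binding between the two partners before reaction would take back some of that gain. For the geometry, the forecaster expected the carbon-bromine bond to be stretched beyond its normal length and the forming nitrogen-carbon bond to be clearly longer than its final length. It concluded with one figure for the barrier and one distance for each changing bond.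

Behind both geometries and energies stands OrbMol v2, a neural network potential. Throughout, gas-phase electronic energy is meant, measured from the two partners' complex, except where stated. For the step as drawn, the calculation yields a barrier that comes to 31.5 kcal/mol. The blind forecast of 21.0 kcal/mol for the barrier lay 10.5 kcal/mol too low. The path began from one starting conformer.

Next comes the geometry of the displacement, with an angle N1-C2-Br4 of 164° at the transition state. Bond orders (Wiberg) and charges stem from GFN2-xTB. The two changing bonds appear in this description as N1-C2 with a bond order of 0.39 at the saddle and C2-Br4 with a bond order of 0.42.

For the bond to bromine, the optimised structures have C2-Br4 at 1.96 Å at the path's reactant end and C2-Br4 measuring 2.59 Å at the saddle point. The guess of 2.50 Å for C2-Br4 proved 0.09 Å too short. For the bond to nitrogen, the computed geometries give N1-C2 at 1.49 Å at the path's product end and N1-C2 measuring 1.92 Å at the saddle point. The guess of 2.08 Å for N1-C2 turned out 0.16 Å too long. The potential was trained to match ωB97M-V/def2-TZVPD.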